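`C[C:9]#[N+:1][S-:8].C[C:5](C)=[CH:3]C=O>>C[C:9]1=[N:1][S:8][C@H:3](C=O)[C:5]1(C)C`

`C[C:9]#[N+:1][S-:8].COC[CH:3]=[C:5](C)C>>COC[C@@H:3]1[S:8][N:1]=[C:9](C)[C:5]1(C)C`

As drawn, from left to right, either reaction is a 1,3-dipolar cycloaddition of a nitrile sulfide to an alkene.

One group is changed from the first drawing to the second: C3 of the alkene carries a formyl group in the formyl member and a methoxymethyl group in the methoxymethyl member. The nitrile sulfide is the same in both: a methyl group on C9, C9 triple-bonded to N1, and N1 bonded to S8, with the positive charge drawn on N1 and the negative charge on S8. The alkene has its double bond between C3 and C5; C3 also carries one hydrogen, and C5 carries two methyl groups. In both reactions two new bonds form: C9-C5 closes one side of the ring and S8-C3 closes the other. No bond breaks outright. C5-C3 drops to a single bond, and C9-N1, drawn triple in the nitrile sulfide, is drawn double in the product. The changed group therefore stands directly on an atom that gains a new bond. Each product is a neutral five-membered ring of one sulfur, one nitrogen and three carbons. Round the ring, S8 is bonded to N1, N1 to C9, C9 to C5, C5 to C3 and C3 back to S8.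

Which barrier is the lower is said only for gaps over 1.0 kcal/mol; the barriers are given in electronic energy, all of them at B3LYP-D3(BJ)/def2-SVP; each structure is the one optimised in the gas phase, with the solvent model added by a single-point calculation; the two barriers have the same kind of zero: the separated molecules.

The formyl member comes to a barrier of 5.8 kcal/mol in the gas phase, the methoxymethyl member to one of 7.3 kcal/mol; the formyl member's is the lower by 1.5 kcal/mol.

For the formyl member the barrier in a conductor-like polarizable continuum model of toluene is 7.7 kcal/mol, for the methoxymethyl member it is 9.4 kcal/mol; the formyl member's is the lower by 1.7 kcal/mol.

Between the gas phase and the conductor-like model of toluene the two barriers move by +1.9 kcal/mol (the formyl member) and +2.1 kcal/mol (the methoxymethyl member); the gap between the two, counted as the methoxymethyl member's barrier less the formyl member's, changes from +1.5 kcal/mol to +1.7 kcal/mol, by 0.2 kcal/mol.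

For the 522 pairs counted in this class, which 364 reactions make up, by size, the median move is 1.5 kcal/mol for a barrier and 0.3 kcal/mol for a gap, and eight gaps of ten move by 0.6 kcal/mol or less; counted over the 284 pairs whose gap is called in the gas phase: the same order in the conductor-like model of toluene in 258, the other order in none, too close to call in 26; this pair is among those counted.

With a further pair of the class in view, take the gap in the gas phase as the estimate of the gap in the conductor-like model of toluene, usually to within 0.6 kcal/mol; the barriers themselves move at least twice as far: 1.5 kcal/mol in the median against 0.3 kcal/mol; what is counted is what the change of medium does to a pair's gap, not the error of the continuum model.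

Worked on this pair: a move of 0.2 kcal/mol, within the allowance of 0.6 kcal/mol; the order of the two holds, with the formyl member the lower in the gas phase as in the conductor-like model of toluene.

How often such an estimate holds was counted on some computed cases of the class; for further cases it may hold less often.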